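Which groups sit at the reacting atoms of this step, and which bonds change between those atoms?

In `CC(=O)[N-:4][N+:2](C)=[CH2:3]` the negatively charged N4 carries an acetyl group and is bonded to the positively charged N2, which carries a methyl group and a double bond to C3, a methylene end. In `CO[C:5](C)=[CH2:7]` C5 carries a methoxy group and a methyl group, and a double bond joins it to C7, a second methylene end. The product is `CO[C@:5]1(C)[CH2:3][N:2](C)[N:4](C(C)=O)[CH2:7]1`. As drawn, from left to right, this step is a 1,3-dipolar cycloaddition of an azomethine imine to an alkene.

N2 stands between C3 and N4, the two atoms of the first molecule that take up new partners. Two bonds form. C3-C5 joins the methylene end of the first molecule to the alkene carbon bearing the methoxy group, and N4-C7 joins the acetyl-bearing nitrogen to the methylene end of the alkene. N2-C3 drops to a single bond, and C5-C7 drops to a single bond. The drawn product has a five-membered ring that runs N2, N4, C7, C5, C3, and it carries no formal charge on N2 or N4. C5 is its marked stereocentre.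

Every barrier here is an electronic energy at B3LYP-D3(BJ)/def2-SVP; the structures are the gas-phase ones throughout, and a solvent model is laid on them in single-point calculations; the zero of every barrier is the separated molecules. This step's barrier is 14.7 kcal/mol in the gas phase and 16.0 kcal/mol in a conductor-like polarizable continuum model of toluene; that makes a shift of +1.3 kcal/mol. Looking at all 222 counted steps of this class, eight of ten shifts lie from +0.8 kcal/mol to +2.6 kcal/mol, around a median of +1.6 kcal/mol; this step belongs to those counted and lies within that span. For a further step that belongs to this class, to get the barrier in the conductor-like model of toluene, add 1.6 kcal/mol to the one in the gas phase; the margin that goes with the estimate is 1.0 kcal/mol, the farthest that the span runs from its median; the margin tells how well the one medium's barrier can stand in for the other's, nothing on the continuum model's accuracy; more than half of the median shift is margin here (1.0 kcal/mol of 1.6 kcal/mol): the direction carries to a further step, the size much less so. With this step's own numbers the rule reads 14.7 kcal/mol plus 1.6 kcal/mol, or 16.3 kcal/mol, beside 16.0 kcal/mol computed in the conductor-like model of toluene, a distance of 0.3 kcal/mol, inside the margin; the barrier in the gas phase, left as it is, lies 1.3 kcal/mol from the value computed in the conductor-like model of toluene.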